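A: For `C[Si](C)(C)C[C:7]1=[CH:8][C@H:9](C)[N:5]=[N:4][CH2:3]1>>C[Si](C)(C)C[C:7](/[CH:8]=[CH:9]\C)=[CH2:3].[N:4]#[N:5]`, how high is the barrier, and how far does that number depend on the level of theory?

B: Start with the bonds, read off the drawing. Two bonds have to break, C9-N5 and C3-N4, and no new bond joins atoms that were apart. What has to be made lies along atoms already bonded: C7-C3 rises to a double bond, C9-C8 rises to a double bond, C8-C7 drops to a single bond, and N4-N5 rises to a triple bond. The reactant is a six-membered ring of C3, N4, N5, C9, C8 and C7, with a methyl group on C9 and a trimethylsilylmethyl group on C7. On the right stand an open chain with two carbon-carbon double bonds and a free molecule of dinitrogen. The step drawn here, read from left to right, is a retro-Diels-Alder loss of dinitrogen from a 3,6-dihydropyridazine to a diene.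

That leaves three plain questions. How high does the saddle point between the two sides stand? How much energy separates those sides? And how far do these numbers shift when the level changes?

The saddle point and the minima on both sides were optimised at B3LYP-D3(BJ)/def2-SVP in the gas phase. Every other level below is a single point on those geometries. Unless something else is named, an energy here is an electronic energy at B3LYP-D3(BJ)/def2-SVP in the gas phase, and a barrier is counted from the reactant at its lowest located minimum. Starting from the ring, the calculation finds a barrier of 14.5 kcal/mol in electronic energy above the reactant at its lowest located minimum at B3LYP-D3(BJ)/def2-SVP in the gas phase. The whole step comes with a reaction energy in electronic energy between the separate, relaxed molecules of the two sides at B3LYP-D3(BJ)/def2-SVP in the gas phase that comes to -25.7 kcal/mol.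

Now keep those geometries and turn to B3LYP/6-31G(d). Here the ring meets a barrier of 14.5 kcal/mol in electronic energy above the reactant at its lowest located minimum at B3LYP/6-31G(d)//B3LYP-D3(BJ)/def2-SVP in the gas phase. The step as a whole has a reaction energy in electronic energy between the separate, relaxed molecules of the two sides at B3LYP/6-31G(d)//B3LYP-D3(BJ)/def2-SVP in the gas phase that comes to -29.7 kcal/mol. In electronic energy in the gas phase, the change from B3LYP-D3(BJ)/def2-SVP to B3LYP/6-31G(d)//B3LYP-D3(BJ)/def2-SVP moves the barrier, counted from the reactant at its lowest located minimum, by 0.0 kcal/mol, which counts as about the same.

The last single point on those geometries comes next. The ring now meets a barrier of 17.7 kcal/mol in electronic energy above the reactant at its lowest located minimum at M06-2X/6-31G(d)//B3LYP-D3(BJ)/def2-SVP in the gas phase. For the step as a whole, the figure is a reaction energy in electronic energy between the separate, relaxed molecules of the two sides at M06-2X/6-31G(d)//B3LYP-D3(BJ)/def2-SVP in the gas phase that comes to -26.1 kcal/mol. In electronic energy in the gas phase, the change from B3LYP-D3(BJ)/def2-SVP to M06-2X/6-31G(d)//B3LYP-D3(BJ)/def2-SVP raises the barrier, counted from the reactant at its lowest located minimum, by 3.3 kcal/mol. Outside that comparison, ωB97M-V/def2-TZVP, which benchmarks usually find more accurate, gives this step a reaction energy of -31.2 kcal/mol on the same geometries. ωB97M-V/def2-TZVP also gives this step a barrier of 18.7 kcal/mol, though there it is not clearly the better level.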